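`C=[C:1](N)/[C:3]([OH:4])=[CH:5]/C(=O)O`

C1-C5 forms and C3-C1 breaks: those are the two bonds on which this step turns. In the reactant `C=[C:1](N)/[C:3]([OH:4])=[CH:5]/C(=O)O` the carbon C1, which bears the amino group and a terminal methylene, is attached to C3. C3 carries the hydroxyl oxygen O4 and is drawn with a double bond to C5, the carbon next to the carboxylic acid group.

What does the product look like once C1 has changed its neighbour? In `[H]/[O+:4]=[C-:3]\[CH:5](C(=O)O)[C:1](=C)N` the aminovinyl group stands on C5, which now holds a hydrogen, the acid group, C1 and C3. C3 is left with only C5 and O4 as neighbours. C3-C5 drops to a single bond, and C3-O4 rises to a double bond, with a formal positive charge drawn on O4 and a formal negative charge on C3.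

Which atoms are tied up at the saddle point? C1 moves from C3 to C5 while these two stay joined, so C1, C3 and C5 form a three-membered ring there. The bond C3-O4 lies outside that ring.

How high is the climb for such a shift, and where was the geometry found? For all that comes next, the level is B3LYP-D3(BJ)/def2-SVP in the gas phase and the energies are given in electronic energy, unless something else is named; a barrier is counted from the minimum at the reactant end of the path. On its own geometries the step has a barrier in electronic energy above the minimum at the reactant end of the path at B3LYP-D3(BJ)/def2-SVP in the gas phase that comes to 82.9 kcal/mol. Between the two ends the same treatment yields a reaction energy of 58.5 kcal/mol in electronic energy between the minima at the two ends of the path at B3LYP-D3(BJ)/def2-SVP in the gas phase.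

What does the same method give once its dispersion term is left out, with the basis set kept? A single point at the saddle and at each minimum returns a barrier in electronic energy above the minimum at the reactant end of the path at B3LYP/def2-SVP//B3LYP-D3(BJ)/def2-SVP in the gas phase that comes to 83.7 kcal/mol. As a difference, set against B3LYP-D3(BJ)/def2-SVP, B3LYP/def2-SVP//B3LYP-D3(BJ)/def2-SVP moves the barrier, counted from the minimum at the reactant end of the path, by 0.7 kcal/mol, which counts as about the same, both in electronic energy in the gas phase. The product end comes with a reaction energy of 59.7 kcal/mol in electronic energy between the minima at the two ends of the path at B3LYP/def2-SVP//B3LYP-D3(BJ)/def2-SVP in the gas phase.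

What comes out at the next level, where both the method and the basis set are different ones? Here the calculation finds a barrier in electronic energy above the minimum at the reactant end of the path at M06-2X/def2-TZVP//B3LYP-D3(BJ)/def2-SVP in the gas phase that comes to 80.6 kcal/mol. In terms of the difference, set against B3LYP-D3(BJ)/def2-SVP, M06-2X/def2-TZVP//B3LYP-D3(BJ)/def2-SVP lowers the barrier, counted from the minimum at the reactant end of the path, by 2.3 kcal/mol, both in electronic energy in the gas phase. For the two minima this level has a reaction energy of 56.8 kcal/mol in electronic energy between the minima at the two ends of the path at M06-2X/def2-TZVP//B3LYP-D3(BJ)/def2-SVP in the gas phase.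

And the remaining level, which shares that basis set? Its single points put the saddle at a barrier in electronic energy above the minimum at the reactant end of the path at ωB97M-V/def2-TZVP//B3LYP-D3(BJ)/def2-SVP in the gas phase that comes to 80.6 kcal/mol. For the product end they give a reaction energy of 54.0 kcal/mol in electronic energy between the minima at the two ends of the path at ωB97M-V/def2-TZVP//B3LYP-D3(BJ)/def2-SVP in the gas phase. Against the starting value, set against B3LYP-D3(BJ)/def2-SVP, ωB97M-V/def2-TZVP//B3LYP-D3(BJ)/def2-SVP lowers the barrier, counted from the minimum at the reactant end of the path, by 2.4 kcal/mol, both in electronic energy in the gas phase.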